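Bonds to make, read from `C[c:5]1[cH:4][cH:6]c(=O)o[cH:3]1.Br[C:1]#[CH:9]>>C[C:5]1=[CH:4][C@H:6]2C(=O)O[C@@H:3]1[C:1](Br)=[CH:9]2`: C6-C9 and C3-C1 are the two that form. The step drawn here, read from left to right, is a Diels-Alder reaction of a 2-pyrone with an alkyne.

On the left stands `C[c:5]1[cH:4][cH:6]c(=O)o[cH:3]1`, a six-membered ring lactone with a methyl group on the ring. Its partner is `[CH:9]#[C:1]Br`, an alkyne with bromine at one end and hydrogen at the other. With labels: C3 is the ring carbon bonded to the ring oxygen, it bears one hydrogen, and its carbon neighbour is the methyl-bearing C5. C6 is the ring carbon bonded to the carbonyl carbon, and it also bears one hydrogen. C1 carries the bromine, C9 the hydrogen.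

On the right stands `C[C:5]1=[CH:4][C@@H:6]2[CH:9]=[C:1](Br)[C@H:3]1OC2=O`, a bicyclic lactone: the ring oxygen and the carbonyl carbon form one bridge between C3 and C6, with C5-C4 and C9-C1 in the two other bridges. C3 and C6 are drawn as stereocentres.

Of the bonds already there, none breaks as drawn. Written with localised double bonds, the left ring has C5-C3 and C6-C4 double; each drops to a single bond, and C4-C5 rises to a double bond. C9-C1 is triple in the alkyne and double in the product.

Each reaction energy is taken between the separate, relaxed molecules of the two sides; the comparison is of electronic energies in the gas phase; one set of geometries, optimised at B3LYP-D3(BJ)/def2-SVP, serves both levels. From M06-2X/def2-TZVP to ωB97M-V/def2-TZVP this step's reaction energy goes from -41.8 kcal/mol to -46.8 kcal/mol: a shift of -5.0 kcal/mol. For this class (389 counted steps), shifts run from -5.9 kcal/mol to -4.3 kcal/mol in eight cases of ten, with a median of -4.9 kcal/mol; this step is among those counted and lies inside that span. With a further step of this class in hand, the estimate of the reaction energy at ωB97M-V/def2-TZVP is the value at M06-2X/def2-TZVP less 4.9 kcal/mol, allowing 1.0 kcal/mol, as far as that span reaches from the median; that margin is on the change of level alone. For this step the rule yields -41.8 kcal/mol less 4.9 kcal/mol, that is -46.7 kcal/mol; at ωB97M-V/def2-TZVP the calculation gives -46.8 kcal/mol, a gap of 0.1 kcal/mol, inside the margin.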